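Take the two partners, `C[S@:6](=O)C1OCCO1` and `C1CC1[C:9](=[O:3])[O:8][OH:5]`, and start with what you can see. On the sulfur side, S6 carries a methyl group, an oxo oxygen and one carbon of a five-membered ring. That ring carbon stands between the two ring oxygens. On the acid side, C9 carries a three-membered carbon ring, the doubly bonded O3 and the singly bonded O8. O8 is joined to O5, and O5 carries H5.

Now write the whole step as drawn: `C[S@:6](=O)C1OCCO1.C1CC1[C:9](=[O:3])[O:8][OH:5]>>C[S:6](=O)(C1OCCO1)=[O:5].C1CC1[C:9]([OH:3])=[O:8]`. What has to change? S6-O5 forms and O5-O8 breaks, so O5 passes from the acid to the sulfur. O5-H5 breaks and H5-O3 forms, so the hydrogen moves to the other oxygen of the acid. That makes two bonds formed and two broken. In the drawing, C9-O3 drops to a single bond and O8-C9 rises to a double bond.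

As drawn, from left to right, this step is an oxidation of a sulfoxide to a sulfone by a peracid. The barrier is computed for the neutral sulfoxide and the neutral peracid in the gas phase, so it gives no rate, and this step alone does not show how a sulfoxide compares with its sulfide.

So what do you mean when you say "the barrier" of this step? How high is it? From which zero do you count it? And how far does the number move when you change the level on the same structures?

You need a convention before any energy. Unless something else is named, barriers are counted from the separated molecules and given in electronic energy, in the gas phase, at ωB97M-V/def2-TZVP//B3LYP-D3(BJ)/def2-SVP. The climb to the saddle point comes out as a barrier of 17.2 kcal/mol at ωB97M-V/def2-TZVP//B3LYP-D3(BJ)/def2-SVP in the gas phase, in electronic energy, above the separated molecules.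

But is that the only place to start counting? Two partners can also meet in a complex, and that complex is a minimum at the reactant end of the path. Counting from that minimum, the same saddle point has a barrier of 20.5 kcal/mol at ωB97M-V/def2-TZVP//B3LYP-D3(BJ)/def2-SVP in the gas phase, in electronic energy, above the complex of the two partners.

How far apart do the two zeros lie? Counted from the complex of the two partners the barrier in electronic energy at B3LYP-D3(BJ)/def2-SVP in the gas phase is 5.9 kcal/mol higher than counted from the separated molecules. One caution: in a basis of this size each partner borrows the other's basis functions once the two are close, which lowers the complex and the transition state by a few kcal/mol against the separated molecules (basis-set superposition).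

Now hold the structures and change the level. What does each level give? Level after level on the same structures (the saddle point and the minima on both sides, from B3LYP-D3(BJ)/def2-SVP), the barrier in electronic energy above the separated molecules in the gas phase reads 3.5 kcal/mol at B3LYP-D3(BJ)/def2-SVP, 7.1 kcal/mol at B3LYP/6-31G(d), 5.6 kcal/mol at B3LYP-D3(BJ)/def2-TZVP, 14.0 kcal/mol at ωB97X-D/def2-SVP and 17.2 kcal/mol at ωB97M-V/def2-TZVP.

Set each of the middle three against the level of the geometry, one at a time. Take the first: in electronic energy in the gas phase, the change from B3LYP-D3(BJ)/def2-SVP to B3LYP/6-31G(d)//B3LYP-D3(BJ)/def2-SVP raises the barrier, counted from the separated molecules, by 3.6 kcal/mol. Next, in electronic energy in the gas phase, the change from B3LYP-D3(BJ)/def2-SVP to B3LYP-D3(BJ)/def2-TZVP//B3LYP-D3(BJ)/def2-SVP raises the barrier, counted from the separated molecules, by 2.1 kcal/mol. Then, in electronic energy in the gas phase, the change from B3LYP-D3(BJ)/def2-SVP to ωB97X-D/def2-SVP//B3LYP-D3(BJ)/def2-SVP raises the barrier, counted from the separated molecules, by 10.5 kcal/mol.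

And where does the step lead, once you are over the saddle point? The path has a -63.5 kcal/mol reaction energy at B3LYP-D3(BJ)/def2-SVP in the gas phase, in electronic energy, between the minima at the two ends of the path. It also has a -75.9 kcal/mol reaction energy at ωB97M-V/def2-TZVP//B3LYP-D3(BJ)/def2-SVP in the gas phase, in electronic energy, between the minima at the two ends of the path.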